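Read the two molecules as drawn. The diene `N#C[C:7]1=[CH:1][CH:5]=[CH:4]C1` is a five-membered ring whose terminus C7 bears a cyano group, while its other terminus C4 bears only hydrogen. The alkene `[CH2:2]=[CH:6]C#N` bears a cyano group on C6, and C2 is a plain methylene end.

Which bonds must change? C7-C6 forms and C4-C2 forms. C1-C5 rises to a double bond, whereas C7-C1, C5-C4 and C6-C2 each drop to a single bond. The two cyano-bearing carbons are joined to each other, and C7 ends up with four carbon neighbours in the bicyclic product `N#C[C@@H]1C[C@H]2C=C[C@]1(C#N)C2`. The reacting atoms form a ring of six at the transition state, which has the exo shape.

How high should the climb be? The forecaster reasoned that the cyano group on the alkene would make it a fair acceptor of electrons. It reasoned that the cyano group on C7 would weaken the diene as a donor, so that the pairing would be less well suited than with the unsubstituted ring. Joining the two substituted carbons was expected to add a further cost. For the reaction energy, the forecaster argued that trading two pi bonds for two sigma bonds should release much energy, and that the bicyclic frame and the lost conjugation of the cyano groups would take some of it back.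

A convention comes before any value: unless something else is named, an energy here is an electronic energy at ωB97M-V/def2-TZVP on geometries from B3LYP-D3(BJ)/def2-SVP in the gas phase, and a barrier is counted from the separated molecules. For this saddle point the calculation finds a barrier in electronic energy above the separated molecules at ωB97M-V/def2-TZVP//B3LYP-D3(BJ)/def2-SVP in the gas phase that comes to 17.6 kcal/mol. The blind forecast of 21.0 kcal/mol for the barrier in electronic energy above the separated molecules at ωB97M-V/def2-TZVP//B3LYP-D3(BJ)/def2-SVP in the gas phase lies 3.4 kcal/mol over the calculated value. On the other side of the saddle point lies the product, and the blind forecast of -26.0 kcal/mol for the reaction energy in electronic energy between the separate, relaxed molecules of the two sides at ωB97M-V/def2-TZVP//B3LYP-D3(BJ)/def2-SVP in the gas phase lies 0.3 kcal/mol over the calculated value and counts as a hit.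

What does the kind of energy do to this barrier? As a start, going from electronic energy to electronic energy with zero-point energy at B3LYP-D3(BJ)/def2-SVP in the gas phase raises the barrier, counted from the separated molecules, by 1.9 kcal/mol.

What is the enthalpy of activation? The enthalpy of activation is the difference in heat content between the saddle point and the starting molecules. For this step it appears as a barrier in enthalpy above the separated molecules at ωB97M-V/def2-TZVP//B3LYP-D3(BJ)/def2-SVP in the gas phase that comes to 18.7 kcal/mol.

Next comes a barrier in free energy (harmonic, 1 atm) above the separated molecules at ωB97M-V/def2-TZVP//B3LYP-D3(BJ)/def2-SVP in the gas phase that comes to 32.4 kcal/mol. With the low modes treated otherwise, the result is a barrier in free energy (low modes after Grimme, 1 atm) above the separated molecules at ωB97M-V/def2-TZVP//B3LYP-D3(BJ)/def2-SVP in the gas phase that comes to 32.7 kcal/mol. Changing the standard state as well leaves a barrier in free energy (low modes after Grimme, 1 M) above the separated molecules at ωB97M-V/def2-TZVP//B3LYP-D3(BJ)/def2-SVP in the gas phase that comes to 30.8 kcal/mol.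

What do other levels give on the same geometries? Side by side, the barrier in electronic energy above the separated molecules in the gas phase, always with the saddle point and the minima on both sides as optimised at B3LYP-D3(BJ)/def2-SVP, comes to 11.9 kcal/mol at B3LYP-D3(BJ)/def2-SVP, 20.4 kcal/mol at B3LYP/6-31G(d), 11.2 kcal/mol at B3LYP-D3(BJ)/6-31G(d), 13.6 kcal/mol at M06-2X/6-31G(d) and 17.6 kcal/mol at ωB97M-V/def2-TZVP.

What does a continuum around the molecules do? In one model, going from the gas phase to the SMD (solvation model based on density) continuum model of toluene at B3LYP-D3(BJ)/def2-SVP, in electronic energy, moves the barrier, counted from the separated molecules, by 0.8 kcal/mol, which counts as about the same. In the other solvent, going from the gas phase to the SMD (solvation model based on density) continuum model of acetonitrile at B3LYP-D3(BJ)/def2-SVP, in electronic energy, moves the barrier, counted from the separated molecules, by 0.7 kcal/mol, which counts as about the same.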